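`[Au+:3]<-1(<-[C:2](#[CH:1]1)CN[C:4](=[O:5])/C(CCCC)=C/CC)<-[C]1N(c2c(C)cc(cc2C)C)CCN1c1c(C)cc(cc1C)C`

What stays the same on both sides of this step: Au3 stays on C1, C1 stays bonded to C2, and the chain from C2 through a methylene carbon and a nitrogen to C4 stays intact, with the butyl and propylidene groups on the alkene carbon beyond C4. The step itself: `[Au+:3]<-1(<-[C:2](#[CH:1]1)CN[C:4](=[O:5])/C(CCCC)=C/CC)<-[C]1N(c2c(C)cc(cc2C)C)CCN1c1c(C)cc(cc1C)C>>[Au:3](<-[C]1N(c2c(C)cc(cc2C)C)CCN1c1c(C)cc(C)cc1C)/[CH:1]=[C:2]1/[O:5][C:4](/C(=C/CC)CCCC)=[NH+]C1`. What happens here is the attack of an amide oxygen on an alkyne bound to gold. In the starting complex Au3 holds a dimesityl imidazolidinylidene carbene, and the complex carries one positive charge overall, with no counterion. Behind both energies and geometries stands the neural network potential OrbMol v2. By the drawing, C2-O5 forms while Au3-C2 breaks. The end of the drawing has a new five-membered ring made of C2, O5, C4, the nitrogen and the methylene carbon, with the charge written on that nitrogen.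

The drawing leaves the geometry open, so on to the questions. How far apart are C2 and O5 along the way? At the top of the barrier C2-O5 is 2.10 Å, in the final form 1.46 Å. What happens to the hold of Au3 on C2? Au3-C2 moves from 2.27 Å in the starting form to 2.59 Å at the top of the barrier and to 2.92 Å in the final form. And the hold of Au3 on C1? In the starting form Au3-C1 is 2.20 Å, at the top of the barrier 2.11 Å, in the final form 2.04 Å, and at the top of the barrier the angle Au3-C1-C2 comes to 97°; it is 78° in the starting form and 119° in the final form. What about the bonds inside the alkyne and the amide? At the top of the barrier C1-C2 comes to 1.25 Å; it is 1.22 Å in the starting form and 1.31 Å in the final form, and at the top of the barrier O5-C4 reads 1.24 Å; it is 1.22 Å in the starting form and 1.30 Å in the final form.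

OrbMol v2 imitates ωB97M-V/def2-TZVPD; a small network trained at that level on like steps corrected its electronic energies. Now the last questions: how tall is the climb, and where does the final form end up? Counting starts at the starting minimum, in gas-phase electronic energy. The step has a barrier of 6.3 kcal/mol. One starting conformer stands behind the barrier. The second minimum sits 10.9 kcal/mol below the first, and the final form has a barrier of 17.2 kcal/mol for the way back. Just this one step of the cycle was computed.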